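A: The forecaster thought at once of a five-membered ring being pulled apart along two bonds. The reactant is `Cc1c(N)[nH][nH]c1=O`, and the whole change is `C[c:7]1[c:3](N)[nH:5][nH][c:4]1=O>>C[C:7]#[C:3]N.O=[C:4]1N[NH:5]1`.

B: Let me read the drawing. C4-C7 breaks, N5-C3 breaks, and N5-C4 forms. N5 is already joined to the other ring nitrogen, and that nitrogen to C4, so a three-membered ring closes.

A: Yes, giving `O=C1NN1`. The other fragment is `C[C:7]#[C:3]N`, with the methyl group on C7 and the amino group on C3. The four reacting atoms make a ring of four at the transition state.

B: What did the forecaster make of the energy balance?

A: The forecaster reasoned that the reactant would be held down by its cyclic conjugation and its amide-like linkage. It reasoned that two strong sigma bonds would be given up for one weak sigma bond and a pi bond. The methyl and amino groups might help the growing alkyne somewhat, and the carbonyl group might make C4 a plausible target for N5. The forecaster judged that this help would be outweighed by the cost of the small ring.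

B: And from there to the barrier?

A: The forecaster expected a barrier above that of an ordinary pericyclic ring opening. It thought that cutting two bonds while contracting a ring would be awkward in orbital terms.

B: What about the look of the saddle point?

A: The forecaster expected a transition state close to the products. Both breaking bonds should be stretched beyond normal lengths before the new nitrogen-carbon bond counted for much. It guessed that C4-C7 would be the more stretched of the two.

B: Then the geometry. Where do the breaking bonds start?

A: The calculation gives C4-C7 at 1.46 Å at the reactant end of the path and N5-C3 at 1.40 Å. At the saddle point it finds N5-C4 at 1.58 Å and C4-C7 at 1.59 Å and N5-C3 at 2.31 Å at the transition state.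

B: One convention, please, ahead of any bond orders.

A: In what comes next, by bond order is meant the Wiberg bond order in the IAO basis, by charge the IAO charge, at B3LYP-D3(BJ)/def2-SVP. The calculation gives an N5-C4 bond order of 0.69 at the transition state and a C4-C7 bond order of 0.77. On the two breaking bonds, the bond order of N5-C3 at the transition state, 0.15, is smaller than that of C4-C7, 0.77.

B: How does that read as progress?

A: N5-C3 stands at 86% of its change in bond order at the transition state, and C4-C7 stands at 29% of its change in bond order. On the sequence, along the path C4-C7 lags behind N5-C3, and along the path C4-C7 lags behind N5-C4. So the guess that both breaking bonds would be stretched before the new bond counted for much does not hold for C4-C7.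

B: Does an intermediate appear anywhere?

A: By the calculation, the path has a single stage. The saddle point has a single imaginary frequency of 366i cm-1, and N5-C3 makes up 60% of the stretching of the three forming and breaking bonds in the imaginary mode.

B: What happens to the charge on N5 as it lets go of C3?

A: The calculation puts a charge of -0.26 e on N5 at the reactant end of the path and a charge of -0.46 e on N5 at the transition state.

B: Now the energies. How are they counted?

A: For these, barriers are counted from the minimum at the reactant end of the path; unless something else is named they are given in electronic energy, in the gas phase, at ωB97M-V/def2-TZVP//B3LYP-D3(BJ)/def2-SVP. The calculation gives a barrier of 111.4 kcal/mol in electronic energy above the minimum at the reactant end of the path at ωB97M-V/def2-TZVP//B3LYP-D3(BJ)/def2-SVP in the gas phase.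

B: And the two ends of the path?

A: Between them the calculation finds a reaction energy of 85.4 kcal/mol in electronic energy between the minima at the two ends of the path at ωB97M-V/def2-TZVP//B3LYP-D3(BJ)/def2-SVP in the gas phase.

B: Then the guesses, one at a time. The barrier?

A: On the height, the blind forecast of 88.0 kcal/mol for the barrier in electronic energy above the minimum at the reactant end of the path at ωB97M-V/def2-TZVP//B3LYP-D3(BJ)/def2-SVP in the gas phase came out 23.4 kcal/mol too low.

B: The position of the saddle point?

A: There, the blind forecast that the transition state would be late holds: the saddle point is late.

B: The carbon-carbon distance?

A: For that bond, the blind forecast of 2.25 Å for C4-C7 at the transition state came out 0.66 Å too long.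

B: And the nitrogen-carbon distance?

A: For that one, the forecast of 2.10 Å for N5-C3 came out 0.21 Å too short.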